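Student: What happens in this step, and how high is its barrier?

Tutor: Here is the step as drawn: `COC(=O)[N-:8][N+:7](C)=[CH2:4].CO[CH:1]=[CH2:9]>>COC(=O)[N:8]1[N:7](C)[CH2:4][C@@H:1](OC)[CH2:9]1`.

The step drawn here, read from left to right, is a 1,3-dipolar cycloaddition of an azomethine imine to an alkene.

Look at the groups on the reacting atoms. In the dipole, N8 carries a formal negative charge and a methoxycarbonyl group, its neighbour N7 carries a formal positive charge and a methyl group, and N7 is double-bonded to C4, a methylene end. The alkene is methyl vinyl ether: C1 bears the methoxy group and one hydrogen, and C9 is its methylene end. Two bonds form: C4-C1 joins the methylene end of the dipole to the methoxy-bearing carbon, and N8-C9 joins the nitrogen with the methoxycarbonyl group to the methylene end of the alkene. C4-N7 drops to a single bond, and C1-C9 drops to a single bond. The product holds a new five-membered ring of two nitrogens and three carbons, and both formal charges are gone. In it, C4 and C9 are methylene groups, and C1, between them, is a stereocentre bearing the methoxy group.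

Measured from the separated molecules, the two barriers share one level, B3LYP-D3(BJ)/def2-SVP in the gas phase, which also gave geometries and harmonic frequencies; in this class two molecules meet at the saddle point.

Zero-point energy is what a molecule's vibrations keep at absolute zero; a barrier takes in its change from starting point to saddle point.

For this step the calculation gives 6.1 kcal/mol in electronic energy and 7.0 kcal/mol with zero-point energy: its correction is +0.9 kcal/mol.

Over 101 counted steps of the class: a median correction of +1.5 kcal/mol, +1.2 kcal/mol to +1.7 kcal/mol for four in five; this step's correction lies under that range.

To estimate a further step of this class, add 1.5 kcal/mol to its electronic barrier and expect to be within 0.3 kcal/mol, as for at least four in five counted steps.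

Tried on this step: 6.1 kcal/mol and 1.5 kcal/mol add up to 7.6 kcal/mol; the calculation gives 7.0 kcal/mol: 0.6 kcal/mol off, outside the margin.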